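`CC/[C:5]([CH3:6])=[CH:9]/[CH:3]=[O:4]>>CC[C:5](=[CH2:6])/[CH:9]=[CH:3]\[OH:4]`

`COC(=O)c1ccc(/[C:5]([CH3:6])=[CH:9]/[CH:3]=[O:4])cc1>>COC(=O)c1ccc([C:5](=[CH2:6])/[CH:9]=[CH:3]\[OH:4])cc1`

As drawn, from left to right, either reaction is a [1,5] sigmatropic shift of hydrogen from a methyl group, cis to the carbonyl group, to the oxygen of an enone or enal, giving a dienol.

What stays the same in the ethyl member and the 4-(methoxycarbonyl)phenyl member: the reacting chain C6, C5, C9, C3, O4, with H6 sitting on the methyl carbon C6. Each reactant is an enal. C3 is the aldehyde carbon, double-bonded to O4 and joined to C9; C9 is double-bonded to C5; C5 carries C6 and one other group. Bond changes, same for both: H6-O4 forms and H6-C6 breaks. C6-C5 rises to a double bond. C9-C3 rises to a double bond. C5-C9 drops to a single bond. C3-O4 drops to a single bond.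

The one changed group is the one on C5. In the ethyl member it's an ethyl group, a two-carbon chain bound to C5 through its methylene carbon. In the 4-(methoxycarbonyl)phenyl member it's a benzene ring bound to C5 through one ring carbon, and the ring carbon opposite carries the methoxycarbonyl group, an ester group. Either way, the changed group sits directly on C5, an atom of the reacting chain whose bonds to C6 and C9 both change. No bond inside the group changes in the drawing. Each product is a dienol, with a hydroxyl group on C3 and a methylene end at C6.

For either member a barrier is the height above the reactant at its lowest located minimum; the energies at both levels rest on the geometries optimised at B3LYP-D3(BJ)/def2-SVP; a gap is called only where it is larger than 1.0 kcal/mol; every barrier below is an electronic energy in the gas phase.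

For the ethyl member the barrier at B3LYP-D3(BJ)/def2-SVP is 27.8 kcal/mol, for the 4-(methoxycarbonyl)phenyl member it is 26.4 kcal/mol; the 4-(methoxycarbonyl)phenyl member's is the lower by 1.4 kcal/mol.

The ethyl member comes to a barrier of 28.5 kcal/mol at B3LYP-D3(BJ)/def2-TZVP, the 4-(methoxycarbonyl)phenyl member to one of 27.2 kcal/mol; between the two lies a gap of 1.3 kcal/mol, the 4-(methoxycarbonyl)phenyl member being the lower.

Between B3LYP-D3(BJ)/def2-SVP and B3LYP-D3(BJ)/def2-TZVP the two barriers move by +0.7 kcal/mol (the ethyl member) and +0.8 kcal/mol (the 4-(methoxycarbonyl)phenyl member); the gap between the two, counted as the 4-(methoxycarbonyl)phenyl member's barrier less the ethyl member's, changes from -1.4 kcal/mol to -1.3 kcal/mol, by 0.1 kcal/mol.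

Among 75 counted pairs that 67 reactions of the class form, by size, the median move is 1.0 kcal/mol for a barrier and 0.2 kcal/mol for a gap, and eight gaps of ten move by 0.4 kcal/mol or less; where the gap is called at B3LYP-D3(BJ)/def2-SVP, in 28 pairs, the order holds at B3LYP-D3(BJ)/def2-TZVP in 26, turns in none and is too close to call in 2; the count takes in this pair too.

Should a further pair of this class come up, the gap at B3LYP-D3(BJ)/def2-SVP carries over to B3LYP-D3(BJ)/def2-TZVP as it is, within 0.4 kcal/mol in eight cases of ten; the barriers themselves move at least twice as far: 1.0 kcal/mol in the median against 0.2 kcal/mol; none of these numbers says how accurate either level is.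

Worked on this pair: a move of 0.1 kcal/mol, within the allowance of 0.4 kcal/mol; the order of the two holds, with the 4-(methoxycarbonyl)phenyl member the lower at B3LYP-D3(BJ)/def2-SVP as at B3LYP-D3(BJ)/def2-TZVP.

How often such an estimate holds was counted on some computed cases of the class; for further cases it may hold less often.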